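`COC(=O)[C:4]1(C(=O)OC)[CH2:7][N:6]1c1cc(F)cc(F)c1`

When this three-membered ring opens, which bonds change, and how high is the barrier?

Take what the drawing gives you, one ring atom at a time. The carbon labelled C4 carries two methyl ester groups, and these two groups are identical as drawn. Its other two bonds go into the ring, one to C7 and one to N6, so C4 bears no hydrogen. C7 is a methylene carbon, with two hydrogens and two ring bonds. N6 bears a difluorophenyl group, with both fluorines meta to the nitrogen. Each of the three ring bonds is a single bond.

With those groups in view, here is the reaction as drawn: `COC(=O)[C:4]1(C(=O)OC)[CH2:7][N:6]1c1cc(F)cc(F)c1>>COC(=O)[C-:4](C(=O)OC)[N+:6](c1cc(F)cc(F)c1)=[CH2:7]`.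

Now read the right side atom by atom. C4 and C7 have parted, so the three-membered ring is gone. C4-C7 breaks, and no new bond forms between atoms that were apart. N6-C7 rises to a double bond, and C7 keeps its two hydrogens as a methylene end on nitrogen. N6 now has four bonds, counting the double bond as two, and no lone pair, so it carries a formal plus charge. C4 has three bonds, to the two ester carbons and to N6, and a lone pair, so it carries a formal minus charge. The two formal charges stand on neighbouring atoms and cancel, and the product is neutral, as the reactant is. The ester groups and the difluorophenyl ring appear unchanged on both sides, and the bond from C4 to N6 is drawn single on both sides. The whole event is confined to C4, N6 and C7, and the question left is what it costs to break C4-C7.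

Each number in a solvent rests on single points at the gas-phase geometries, in electronic energy at B3LYP-D3(BJ)/def2-SVP, and is set against the gas phase; the barrier is counted from the minimum at the reactant end of the path; up to 0.5 kcal/mol counts as about the same.

For opening the ring, the calculation arrives at a barrier of 29.0 kcal/mol in the gas phase.

Acetonitrile lowers the barrier by 2.0 kcal/mol in the conductor-like model and lowers it by 1.1 kcal/mol in SMD.

Toluene lowers the barrier by 1.0 kcal/mol in the conductor-like model and lowers it by 0.5 kcal/mol in SMD: the second counts as about the same as in the gas phase.

Acetonitrile leaves the barrier 1.0 kcal/mol below where toluene leaves it, both in the conductor-like model.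

Charges are IAO charges.

The labelled atoms are, as drawn, the carbon C4 with its two ester groups, the methylene carbon C7 and the nitrogen N6 with its difluorophenyl group; at them C4-C7 breaks and N6-C7 rises to a double bond.

Signs aside, the labelled atoms bear 0.14 e less charge at the transition state than at the reactant end of the path.

Of every 100 steps computed alike whose labelled atoms bear over 0.10 e less charge, signs aside, at the transition state, acetonitrile in the conductor-like model lowers the barrier in 31, leaves it about the same in 35 and raises it in 34: this step is one of the 31 with the lower barrier; in SMD acetonitrile lowers this step's barrier.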